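Let us stand at the reactant end of the path and simply look at the molecule. You have `C[C:7](=O)[CH:2](C[C:9](O)=[O:4])[OH:5]`, and it is going to become `C[C:7](=O)[C:9](O)(C[CH:2]=[O:5])[OH:4]`. Find C2: it carries the hydroxyl group, O5 with H5 on it, and it is bonded to the acetyl carbon C7. One methylene group along sits the acid carbon C9, with its carbonyl oxygen O4.

What has to happen? The acetyl group moves: C7-C2 breaks and C9-C7 forms. The hydrogen moves too: O5-H5 breaks and O4-H5 forms. Left without H5 and without C7, C2-O5 rises to a double bond, which gives the aldehyde end of the product. On the acid side, C9-O4 drops to a single bond, and C9 ends up with two hydroxyl groups. At the transition state the reacting atoms form a ring of six atoms.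

That leaves you with questions the drawing cannot settle. Does H5 leave O5 and reach O4 in one motion? Where on the path does the transition state lie? How high is the climb?

Two conventions, then we walk. On words, by bond order is meant the Wiberg bond order in the IAO basis, by charge the IAO charge. On energies, the level is B3LYP-D3(BJ)/def2-SVP in the gas phase and the energies are given in electronic energy, unless something else is named; a barrier is counted from the minimum at the reactant end of the path.

Now step onto the path and look at the four bonds that are made or broken, each with its length and bond order. 4% into the stretch of the path in which the bonds change, the electronic energy at B3LYP-D3(BJ)/def2-SVP in the gas phase stands at 17.2 kcal/mol above the minimum at the reactant end of the path; C9-C7 is 2.57 Å long (bond order 0.01), O4-H5 is 1.71 Å long (0.10), C7-C2 is 1.71 Å long (0.84), O5-H5 is 0.98 Å long (0.77).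

What do you look at next? Keep your eye on H5 between its two oxygens, and on C7 between its two carbons, and go to the middle of the stretch. 50% into that stretch the energy stands at 67.9 kcal/mol; C9-C7 is 2.28 Å long (bond order 0.20), O4-H5 is 1.15 Å long (0.49), C7-C2 is 2.11 Å long (0.43), O5-H5 is 1.33 Å long (0.37).

Is that point already the top? You can place the summit exactly: the transition state lies at 57% of the stretch of the path in which the bonds change. And what of the character of that summit? Judged by how far the bond changes have come, the transition state is late.

How many stages does the whole rearrangement take? In the calculation, along the path the bonds change in one stage.

How high is the summit, then? For the path you have just walked, the computed profile has a barrier of 69.8 kcal/mol in electronic energy above the minimum at the reactant end of the path at B3LYP-D3(BJ)/def2-SVP in the gas phase. A single-point energy on the same geometries yields a barrier of 76.1 kcal/mol in electronic energy above the minimum at the reactant end of the path at ωB97M-V/def2-TZVP//B3LYP-D3(BJ)/def2-SVP in the gas phase.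

One question is still open, the one about the hydrogen. Does H5 let go of one oxygen and take hold of the other in one motion? Here the answer is clear: along the path O5-H5 and O4-H5 change together.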